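Look at `CO[C:5](=[CH2:3])/[CH:6]=[CH:7]/COC/[CH:2]=[CH:9]/OC>>CO[C:5]1=[CH:6][C@@H:7]2COC[C@H:2]2[C@H:9](OC)[CH2:3]1`: two bonds have to be made, C3-C9 and C7-C2, and no bond has to be broken outright. What gives way is one bond out of each of three double bonds: C3-C5, C6-C7 and C9-C2 each drop to a single bond. C5-C6, drawn single in the starting material, rises to a double bond. A synthetic chemist reads that as an intramolecular Diels-Alder reaction.

The diene is the chain C3, C5, C6, C7, with C3 as a methylene end and a methoxy group on C5. The alkene is C2 and C9, with the second methoxy group on C9. A tether of a methylene, an oxygen and another methylene joins C7 to C2. Diene and alkene therefore belong to one molecule, and the step takes one starting molecule to one product.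

The product has two rings, a six-membered carbocycle and a five-membered ring that holds the tether's oxygen. The two rings share the C7-C2 bond. C3 is now a ring methylene between C5 and C9. The methoxy group on C5 stays on a double bond, now the one to C6, while the methoxy group on C9 ends up on a saturated carbon. Three carbons of the product are stereocentres as drawn, C7, C2 and C9, each with one hydrogen, and all three are set in this one step. The transition state has the trans shape. The question for the bench chemist's eye is how high the barrier to making C3-C9 and C7-C2 stands.

Each number in a solvent rests on single points at the gas-phase geometries, in electronic energy at B3LYP-D3(BJ)/def2-SVP, and is set against the gas phase; the barrier is counted from the minimum at the reactant end of the path; up to 0.5 kcal/mol counts as about the same. The calculation gives this step a barrier of 28.9 kcal/mol in the gas phase. In acetonitrile the conductor-like model lowers the barrier by 0.1 kcal/mol and SMD lowers it by 0.2 kcal/mol: both count as about the same as in the gas phase. In toluene the conductor-like model leaves the barrier unchanged to the tenth of a kcal/mol and SMD lowers it by 0.3 kcal/mol: both count as about the same as in the gas phase. In the conductor-like model the barrier comes out about the same in acetonitrile and in toluene: 0.1 kcal/mol apart. The charges are IAO charges. The labelled atoms are the four diene carbons C3, C5, C6 and C7 and the two alkene carbons C2 and C9, and the bonds that change at them are C3-C9 and C7-C2, which form, C5-C6, which rises to a double bond, and C3-C5, C6-C7 and C9-C2, which each drop to a single bond. Signs aside, the labelled atoms bear about as much charge at the transition state as at the reactant end of the path. Of every 100 steps computed alike whose labelled atoms bear about as much charge, signs aside, at the transition state, acetonitrile in the conductor-like model lowers the barrier in 47, leaves it about the same in 35 and raises it in 18: this step is one of the 35 with about the same barrier; in SMD acetonitrile leaves this step's barrier about the same.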